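Bonds to make, reading off `O=c1o[cH:8][cH:1][cH:6][c:3]1C(F)(F)F.C[C:7]#[C:9]C=O>>C[C:7]1=[C:9](C=O)[C@@:3]2(C(F)(F)F)C(=O)O[C@@H:8]1[CH:1]=[CH:6]2`: C3-C9 and C8-C7, two new carbon-carbon bonds. Bonds to break: none outright; everything else in this step is a change of order.

Take the ring partner atom by atom. `O=c1o[cH:8][cH:1][cH:6][c:3]1C(F)(F)F` is a six-membered ring of five carbons and one oxygen. The carbonyl carbon is joined to the ring oxygen on one side and to C3 on the other. C3 bears the trifluoromethyl group. From C3 the ring runs through C6 and C1 to C8, and C8 is joined to the ring oxygen. Written with localised double bonds, that stretch has C3-C6 and C1-C8 as double bonds and C6-C1 as the single bond between them: a four-carbon unit with C3 and C8 as its ends.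

The other partner, `C[C:7]#[C:9]C=O`, is a four-carbon chain: a methyl group on C7, the C9-C7 triple bond, an aldehyde group on C9.

Now pair the ends. C3 goes to C9 and C8 goes to C7: the carbon with the trifluoromethyl group meets the carbon with the aldehyde group, and the carbon next to the ring oxygen meets the carbon with the methyl group. In the product C6-C1 rises to a double bond, C3-C6 and C1-C8 each drop to a single bond, and C9-C7 drops from a triple to a double bond.

What comes out is `C[C:7]1=[C:9](C=O)[C@:3]2(C(F)(F)F)[CH:6]=[CH:1][C@H:8]1OC2=O`, a bicycle with C3 and C8 as its bridgeheads. Three two-atom bridges link them: C9 and C7 with their double bond, C6 and C1 with theirs, and the carbonyl carbon with the ring oxygen. The carbonyl carbon and the ring oxygen stay bonded to each other, and nothing leaves in this step. C3 ends up with four carbon neighbours: C6, C9, the carbonyl carbon and the trifluoromethyl carbon.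

How high is the barrier of this step?

Energies are electronic, at B3LYP-D3(BJ)/def2-SVP; the barrier is counted from the complex of the two partners; each number in a solvent rests on single points at the gas-phase geometries and is set against the gas phase; 0.5 kcal/mol or less counts as about the same. The calculation finds a barrier of 31.2 kcal/mol in the gas phase. The conductor-like model lowers the barrier by 3.3 kcal/mol in acetonitrile and lowers it by 1.6 kcal/mol in toluene. SMD lowers the barrier by 3.8 kcal/mol in acetonitrile and lowers it by 2.0 kcal/mol in toluene. Which of the two continuum models is used, the conductor-like one or SMD, moves the barrier by no more than 0.5 kcal/mol for either solvent. The charges are IAO charges. The labelled atoms are C3, C6, C1 and C8 of the ring and C7 and C9 of the triple bond; at them C3-C9 and C8-C7 form, C6-C1 rises to a double bond, C3-C6 and C1-C8 drop to a single bond, and C9-C7 drops from a triple to a double bond. Signs aside, the labelled atoms bear 0.12 e less charge at the transition state than at the reactant end of the path. Take 100 steps computed alike whose labelled atoms bear over 0.10 e less charge, signs aside, at the transition state: acetonitrile in the conductor-like model lowers the barrier in 31 of them, leaves it about the same in 36 and raises it in 33; this step is among the 31 with the lower barrier; in SMD acetonitrile lowers this step's barrier.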